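Methyl groups and an amino group sit on or next to the reacting atoms of `C[CH:2]=[O:4].C/[CH:8]=[C:1](\C)N>>C[C@H:2]1[O:4][C@@H:8](C)[C@:1]1(C)N`. In this step, as in every member of its class, a carbon-carbon bond forms, a carbon-oxygen bond forms, a carbon-carbon double bond becomes a single bond and a carbon-oxygen double bond becomes a single bond; the members are steps that start from two molecules, all from a public data set and recomputed here. The class takes in which changing bonds share an atom and leaves out all else in a structure; in size the members go up to 10 non-hydrogen atoms. One molecule is acetaldehyde, `C[CH:2]=[O:4]`: its carbonyl carbon C2 carries one hydrogen and a methyl group and is double-bonded to the oxygen O4. The other, `C/[CH:8]=[C:1](\C)N`, is an enamine whose carbon-carbon double bond joins C1 and C8. C1 carries the amino group and a methyl group; C8 carries one hydrogen and a methyl group. As drawn, the two methyl groups stand cis across that double bond. The new bond C1-C2 forms between the amino-bearing carbon and the carbonyl carbon, and the new bond C8-O4 forms between the remaining alkene carbon and the carbonyl oxygen. C1-C8 drops to a single bond, and C2-O4 drops to a single bond. At the saddle point the reacting atoms C1, C2, O4 and C8 form a ring of four atoms. The product, `C[C@@H:8]1[O:4][C@H:2](C)[C@@:1]1(C)N`, is an oxetane, a ring of three carbons and one oxygen. C1 bears the amino group, a methyl group and two ring carbons; C2 and C8 each bear one hydrogen, a methyl group, the ring oxygen and a ring carbon. In this class two molecules meet at the saddle point; level, geometries and harmonic frequencies: B3LYP-D3(BJ)/def2-SVP, gas phase; both barriers count from the separated molecules. Vibrations keep half a quantum each even at absolute zero: the zero-point energy; its change on the way to the saddle point goes into the barrier. With zero-point energy the barrier of this step reads 57.8 kcal/mol, in electronic energy 56.9 kcal/mol: they differ by the correction, +0.9 kcal/mol. Four in five of 181 counted steps of the class show a correction from +0.1 kcal/mol to +2.0 kcal/mol, median +1.0 kcal/mol; this step's correction lies inside that range. Adding 1.0 kcal/mol to the electronic barrier of each of these steps gave the one with zero-point energy to within 1.0 kcal/mol in at least four cases in five: the margin to keep. Here: 56.9 kcal/mol plus 1.0 kcal/mol makes 57.9 kcal/mol, against 57.8 kcal/mol computed: 0.1 kcal/mol apart, inside the margin.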